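Exam question: how does the four-membered ring of this compound come apart into two molecules, bond by bond, and how high is the barrier on the way?

Begin at the reactant end of the path, where the ring is closed. The reaction as drawn is `C[N:2]1[C:5](=O)[CH2:1][C@@:6]1(C)c1ccccc1Cl>>C[N:2]=[C:5]=O.C[C:6](c1ccccc1Cl)=[CH2:1]`. As drawn, from left to right, this step is a [2+2] cycloreversion of a beta-lactam to an alkene and an isocyanate.

The reactant holds a four-membered ring. Its atoms run N2, C5, C1, C6 and back to N2. N2 carries a methyl group. C5 is the carbonyl carbon, with its oxygen outside the ring. C1 is a methylene carbon. C6 carries a methyl group and a chlorophenyl ring, with the chlorine on the ring carbon next to the point of attachment.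

Comparing the two sides of the drawing, two bonds break: C1-C5 and C6-N2. Each product takes two of the ring atoms: the isocyanate takes N2 and C5, the alkene takes C1 and C6. C1-C6 rises to a double bond, with C1 as the methylene end of the alkene. N2-C5 rises to a double bond, and C5 keeps its oxygen.

Two conventions apply from here on. Here, by bond order is meant the Wiberg bond order in the IAO basis. Unless the sentence names something else, read every energy as electronic energy at B3LYP-D3(BJ)/def2-SVP in the gas phase and every barrier as measured from the minimum at the reactant end of the path.

The bonds to watch are C1-C5 and C6-N2: once 25% of the stretch of the path in which the bonds change lies behind, the electronic energy at B3LYP-D3(BJ)/def2-SVP in the gas phase has come to 39.1 kcal/mol above the minimum at the reactant end of the path; C1-C5 measures 1.54 Å (bond order 0.89), C6-N2 measures 2.04 Å (0.59).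

Where does the transition state lie? The transition state is reached at 65% of the stretch of the path in which the bonds change. The atoms to look at there are C6 and N2, then C1 and C5: once 65% of the stretch of the path in which the bonds change lies behind, the electronic energy at B3LYP-D3(BJ)/def2-SVP in the gas phase has come to 47.1 kcal/mol above the minimum at the reactant end of the path; C1-C5 measures 1.69 Å (bond order 0.66), C6-N2 measures 2.50 Å (0.17).

How high is the barrier? The calculation gives a barrier that comes to 47.1 kcal/mol above the minimum at the reactant end of the path, in electronic energy at B3LYP-D3(BJ)/def2-SVP in the gas phase. A second level of theory gives a barrier that comes to 50.9 kcal/mol above the minimum at the reactant end of the path, in electronic energy at ωB97M-V/def2-TZVP//B3LYP-D3(BJ)/def2-SVP in the gas phase.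

Do C1-C5 and C6-N2 break together, or one after the other? Along the path C1-C5 lags behind C6-N2. C6-N2 has made half of its change by 36% of the stretch of the path in which the bonds change, and C1-C5 has made half of its change by 74% of that stretch.

Which of the two bonds stands further along at the transition state? At the transition state, C6-N2 is further along than C1-C5.

How far have the bond changes come there on average? Judged by how far the bond changes have come at the transition state, 56% on average (under 40% early, over 60% late), the transition state is central; the per cent of the stretch says where it lies on the way, which is another measure. The path runs in one stage.

At 65% of the stretch of the path in which the bonds change, the path is not yet at its end: the energy there lies 39.4 kcal/mol above the minimum at the product end of the path. The step carries a reaction energy that comes to 7.7 kcal/mol between the minima at the two ends of the path, in electronic energy at B3LYP-D3(BJ)/def2-SVP in the gas phase.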